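In `[CH3:7][OH:6].C[C@H](c1ccoc1)[CH:3]=[O:5]>>[CH2:7]=[O:6].C[C@H](c1ccoc1)[CH2:3][OH:5]`, the bonds to make are H7-C3 and H6-O5, and the bonds to break are H7-C7 and O6-H6. The step drawn here, read from left to right, is an uncatalysed transfer of two hydrogens from an alcohol to a carbonyl group.

Who is who, for later. The alcohol is methanol, `[CH3:7][OH:6]`. C7 carries three hydrogens, H7 among them, and is singly bonded to O6, and O6 carries H6 as its one hydrogen. The two hydrogens that change partners therefore sit on neighbouring atoms of this small molecule, H7 on carbon and H6 on oxygen. The other partner is the aldehyde `C[C@@H]([CH:3]=[O:5])c1ccoc1`. C3 is its carbonyl carbon, double-bonded to O5, and it carries one hydrogen of its own. O5 has no other neighbour. The remaining neighbour of C3 is a saturated stereocentre, which bears a methyl group, a hydrogen and a furan ring. That ring has five members, four carbons and one oxygen. It is joined to the stereocentre through a ring carbon that is not bonded to the ring oxygen, and the other three ring carbons carry one hydrogen each. No bond at the stereocentre or in the ring changes.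

H7 passes from carbon to carbon and H6 from oxygen to oxygen. C7-O6 rises to a double bond, and C3-O5 drops to a single bond. What comes out is formaldehyde, `[CH2:7]=[O:6]`, with two hydrogens left on C7 and none on O6, and the primary alcohol `C[C@@H]([CH2:3][OH:5])c1ccoc1`, where C3 now bears two hydrogens and O5 bears the former H6.

Counted from the separated molecules: electronic energies, gas phase, geometries from B3LYP-D3(BJ)/def2-SVP throughout. At M06-2X/def2-TZVP this step's barrier is 28.1 kcal/mol, at ωB97M-V/def2-TZVP 29.8 kcal/mol: a move by +1.7 kcal/mol. For that change the class's median is +1.3 kcal/mol over 92 steps computed alike; eight of ten lie between +0.9 kcal/mol and +1.6 kcal/mol; this step lies over the upper end of that span. Add the class's median to a barrier at M06-2X/def2-TZVP: in eight of ten or more of these steps the sum lay within 0.4 kcal/mol of the barrier at ωB97M-V/def2-TZVP; on a next step of the class allow for as much. This step's own sum, 29.4 kcal/mol, misses its barrier at ωB97M-V/def2-TZVP by 0.4 kcal/mol: within the allowance; the allowance is the longer of the span's two sides, so a step beyond the span's nearer end can still lie within the allowance; taken as it is, the barrier at M06-2X/def2-TZVP misses that at ωB97M-V/def2-TZVP by 1.7 kcal/mol; this step is one of the 92 steps counted.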